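`CC[N+:6](=[CH2:2])[O-:1].O=C(C(F)(F)F)[CH:4]=[CH2:9]`

An ethyl group sits on N6, next to the reacting atoms C2 and O1, and a carbonyl group that bears a trifluoromethyl group sits on C4, next to the reacting methylene end C9: `CC[N+:6](=[CH2:2])[O-:1].O=C(C(F)(F)F)[CH:4]=[CH2:9]>>CC[N:6]1[CH2:2][CH2:9][C@H:4](C(=O)C(F)(F)F)[O:1]1`.

As drawn, from left to right, this step is a 1,3-dipolar cycloaddition of a nitrone to an alkene.

What is each molecule? The nitrone `CC[N+:6](=[CH2:2])[O-:1]` has its reacting atoms in a row: C2, N6, O1. C2 is a methylene end, joined to N6 by a double bond. N6 carries the formal positive charge and the ethyl group, and O1 carries the formal negative charge. The alkene `O=C(C(F)(F)F)[CH:4]=[CH2:9]` has its double bond between C4 and C9. C9 is a methylene end with two hydrogens; C4 holds one hydrogen and the carbonyl carbon of a ketone, whose other side is the trifluoromethyl group.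

Which bonds change? Two bonds form, and each joins an end of the nitrone to an end of the alkene. C2-C9 forms between the two methylene ends. O1-C4 forms between the oxygen and the carbon that holds the carbonyl group. C2-N6 drops to a single bond, and C9-C4 drops to a single bond.

What is new in the product? The product `CC[N:6]1[CH2:2][CH2:9][C@H:4](C(=O)C(F)(F)F)[O:1]1` is a saturated ring of five atoms, with N6 and O1 as neighbours in it. The formal charges are gone: N6 is a neutral ring nitrogen that keeps the ethyl group. C4 is now a stereocentre, bearing O1, one hydrogen and the carbonyl group as its side chain.

The geometries come from B3LYP-D3(BJ)/def2-SVP; the barriers, electronic energies in the gas phase, count from the complex of the two partners. The path computed for this step runs through the exo saddle point, though the endo one is lower in energy. The two molecules first bind to a complex that lies 12.9 kcal/mol below them at B3LYP-D3(BJ)/def2-SVP; the saddle point lies above that complex and 2.4 kcal/mol below the separated molecules: hence the barriers here count from the complex. The depth of the complex is no sharp number here: in a double-zeta basis close partners borrow each other's basis functions, and that lowers both the complex and the transition state by a few kcal/mol against the separated molecules.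

From B3LYP-D3(BJ)/def2-SVP to ωB97M-V/def2-TZVP this step's barrier goes from 10.5 kcal/mol to 14.1 kcal/mol: by +3.6 kcal/mol. Among the 386 steps of its class computed alike the median move is +2.8 kcal/mol; between +1.4 kcal/mol and +4.1 kcal/mol lie eight of ten: this step lies inside that span. A next step of this class computed alike: its barrier at B3LYP-D3(BJ)/def2-SVP plus the class's median, give or take 1.4 kcal/mol, is what to expect at ωB97M-V/def2-TZVP: it held in eight of ten or more of these steps. For this step too the sum came within the allowance: 13.3 kcal/mol, 0.8 kcal/mol from its barrier at ωB97M-V/def2-TZVP; without the median added the miss is 3.6 kcal/mol; this step is itself among the 386 steps counted.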